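`C/[N:1]=[N+:9](/C)[O-:6].[CH2:3]=[CH2:7]`

In the four reactions discussed here, the group that varies stands directly on a reacting atom. Each of the four molecules that meets ethylene, `C=C`, contains a chain of three atoms: N1 is doubly bonded to N9, and N9 is singly bonded to O6. N9 carries a methyl group and a formal positive charge in every member, and O6 carries a formal negative charge. Only the group on N1 changes: methyl in `C/N=[N+](/C)[O-]`, trifluoromethyl in `C/[N+]([O-])=N/C(F)(F)F`, phenyl in `C/[N+]([O-])=N/c1ccccc1` and tert-butyl in `C/[N+]([O-])=N/C(C)(C)C`.

The reaction is the same throughout, drawn here for the methyl member: `C/[N:1]=[N+:9](/C)[O-:6].[CH2:3]=[CH2:7]>>C[N:1]1[N:9](C)[O:6][CH2:7][CH2:3]1`. The two ends of the chain take up the two carbons of ethylene. N1-C3 forms and O6-C7 forms, while C3-C7 drops to a single bond and N1-N9 drops to a single bond. The product, `C[N:1]1[CH2:3][CH2:7][O:6][N:9]1C` in the methyl member, is a saturated ring of five atoms that holds N1, N9, O6, C7 and C3 in that order. At the transition state of every member, the reacting atoms form a ring of five atoms.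

Read from the drawings, the members differ at the atom attached to N1, and that atom is a carbon in all four. In three members it is a saturated carbon: it bears three hydrogens in the methyl member, three fluorines in the trifluoromethyl member and three methyl groups in the tert-butyl member. In the phenyl member it belongs to a six-membered ring of alternating double bonds, and that ring is attached directly to the doubly bonded N1. The group therefore stands at the N1 end of the chain, with N9 between it and O6.

From these drawings alone the forecaster reasoned that the chain would be electron-poor and would react mainly by accepting density from the pi bond of ethylene. The forecaster reasoned that a trifluoromethyl group would pull density out of the nitrogen-nitrogen pi system and make N1 a better acceptor for C3. The forecaster expected the lowest barrier for that member. The forecaster judged that the methyl member would come next as a neutral reference. The forecaster argued that the phenyl group would lose part of its conjugation with the nitrogen-nitrogen double bond as N1 pyramidalized, and that this would raise the barrier relative to methyl. The tert-butyl group was thought to donate in the wrong direction and to encumber the bonding terminus N1, and the forecaster expected the highest barrier for that member.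

The energies enter at this point, and for them the level is ωB97M-V/def2-TZVP//B3LYP-D3(BJ)/def2-SVP in the gas phase and the energies are given in electronic energy, unless something else is named; a barrier is counted from the separated molecules. The blind forecast that the barriers would rise in the order the trifluoromethyl member, the methyl member, the phenyl member and the tert-butyl member does not hold: in rising order of the barrier in electronic energy above the separated molecules at ωB97M-V/def2-TZVP//B3LYP-D3(BJ)/def2-SVP in the gas phase: the trifluoromethyl member, 21.9 kcal/mol; the phenyl member, 24.4 kcal/mol; the methyl member, 27.3 kcal/mol, and the tert-butyl member, 27.7 kcal/mol, about the same. The four members cover a range of 5.8 kcal/mol between the lowest and the highest value of the barrier in electronic energy above the separated molecules at ωB97M-V/def2-TZVP//B3LYP-D3(BJ)/def2-SVP in the gas phase in the series.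

Next comes the ring closure as a whole. For the four ring closures, in rising order of the reaction energy in electronic energy between the separate, relaxed molecules of the two sides at ωB97M-V/def2-TZVP//B3LYP-D3(BJ)/def2-SVP in the gas phase: the trifluoromethyl member, -26.2 kcal/mol; the phenyl member, -20.4 kcal/mol, and the tert-butyl member, -19.5 kcal/mol, about the same; the methyl member, -16.8 kcal/mol. Does the reaction energy go along with the barrier here?

Among the four members, in every pair that differs in both, the lower barrier in electronic energy above the separated molecules at ωB97M-V/def2-TZVP//B3LYP-D3(BJ)/def2-SVP in the gas phase goes with the lower reaction energy between the separate, relaxed molecules of the two sides; in one further pair the barrier differs though the reaction energy does not.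

The transition state is the next place to look. For that structure, the charges are IAO charges and the bond orders are of Wiberg's kind, in the IAO basis, at B3LYP-D3(BJ)/def2-SVP. The transition state is central in all four members. In the optimised structures, in rising order of the length of N1-C3 at the transition state: the methyl member, 2.04 Å; the phenyl member, 2.08 Å, and the tert-butyl member, 2.08 Å, and the trifluoromethyl member, 2.10 Å, about the same. For the second new bond, in rising order of the length of O6-C7 at the transition state: the phenyl member, 1.95 Å; the methyl member, 2.00 Å, and the tert-butyl member, 2.02 Å, and the trifluoromethyl member, 2.03 Å, about the same.

How evenly do the two new bonds progress in each member? At the transition state of the methyl member, N1-C3 and O6-C7 are about equally far along, and at the transition state of the trifluoromethyl member, O6-C7 and N1-C3 are about equally far along. O6-C7 and N1-C3 are about equally far along at the transition state of the phenyl member, and at the transition state of the tert-butyl member, N1-C3 and O6-C7 are about equally far along.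

The charges on the reacting atoms remain. Among them, in rising order of the charge on O6 at the transition state: the tert-butyl member, -0.40 e, and the methyl member, -0.39 e, and the phenyl member, -0.38 e, about the same; the trifluoromethyl member, -0.35 e. N1 carries a charge of -0.21 e on N1 at the transition state of the methyl member and a charge of -0.27 e on N1 at the transition state of the trifluoromethyl member. In the remaining two members N1 carries a charge of -0.20 e on N1 at the transition state of the phenyl member and a charge of -0.23 e on N1 at the transition state of the tert-butyl member. On the ethylene side, the calculation has a charge of -0.28 e on C3 at the transition state of the methyl member and a charge of -0.27 e on C3 at the transition state of the trifluoromethyl member. For the remaining two members it has a charge of -0.28 e on C3 at the transition state of the phenyl member and a charge of -0.28 e on C3 at the transition state of the tert-butyl member.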